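We start from the bonds to be made and broken, and these carry atom labels, which the board has to show: `CCC[C:2]1=[C:8](Cl)[CH2:9][N:4]=[N:7][CH2:1]1>>CCC[C:2]([C:8](Cl)=[CH2:9])=[CH2:1].[N:4]#[N:7]`. Read from left to right, C9-N4 breaks and C1-N7 breaks. No new bond forms between atoms that were apart. The rest is a shift of bond orders among atoms already joined: C9-C8 rises to a double bond, C2-C1 rises to a double bond, C8-C2 drops to a single bond, and N7-N4 rises to a triple bond.

As drawn, from left to right, this step is a retro-Diels-Alder loss of dinitrogen from a 3,6-dihydropyridazine to a diene.

Let us stay with the drawn molecules for a moment. The reactant `CCC[C:2]1=[C:8](Cl)[CH2:9][N:4]=[N:7][CH2:1]1` is a ring of six atoms, four carbons and two nitrogens. Going round it we meet C2, C8, C9, N4, N7 and C1. C2 carries the propyl group and C8 carries the chlorine. C9 and C1 are methylene carbons, each with one ring nitrogen as a neighbour. C9 stands next to the carbon with the chlorine, and C1 stands next to the carbon with the propyl group. The two breaking bonds are therefore different as drawn.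

On the right-hand side the ring is gone, and one molecule has become two. Nothing comes in from outside. The diene `[CH2:9]=[C:8](Cl)[C:2](=[CH2:1])CCC` keeps the chlorine on C8 and the propyl group on C2. Its four chain carbons run C1, C2, C8, C9, with C2-C1 and C9-C8 as its double bonds and C8-C2 as the single bond between them. N4 and N7 leave as `N#N`.

We will watch C9-N4 and C1-N7 through their lengths and their bond orders, and by bond order is meant the Wiberg bond order in the IAO basis, by charge the IAO charge. Several things are open. Where along the path does the transition state lie? How high is it? What do the two breaking bonds look like there? Do C9-N4 and C1-N7 change together, or does one of them go ahead of the other?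

Energies now come onto the board, and the level is B3LYP-D3(BJ)/def2-SVP in the gas phase and the energies are given in electronic energy, unless something else is named; a barrier is counted from the minimum at the reactant end of the path.

We begin with the position of the pass. The transition state lies at 30% of the stretch of the path in which the bonds change. Judged by how far the bond changes have come, the transition state is early. At that spot we read the energy and both breaking bonds off the molecule. 30% into the stretch of the path in which the bonds change, the electronic energy at B3LYP-D3(BJ)/def2-SVP in the gas phase stands at 10.9 kcal/mol above the minimum at the reactant end of the path; C9-N4 is 1.85 Å long (bond order 0.57), C1-N7 is 1.83 Å long (0.58).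

For the height of the pass, the calculation has a barrier in electronic energy above the minimum at the reactant end of the path at B3LYP-D3(BJ)/def2-SVP in the gas phase that comes to 10.9 kcal/mol. Beside it we set a barrier in electronic energy above the minimum at the reactant end of the path at ωB97M-V/def2-TZVP//B3LYP-D3(BJ)/def2-SVP in the gas phase that comes to 14.0 kcal/mol.

Now the pairing of the two breaking bonds: how do they stand relative to each other at the pass? At the transition state, C9-N4 and C1-N7 are about equally far along. And over the stretch as a whole? Along the path C9-N4 and C1-N7 change together. Along the path the bonds change in one stage. C9-N4 reaches half of its change at 36% of the stretch of the path in which the bonds change, and C1-N7 reaches half of its change at 36% of that stretch.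

The next place to look lies beyond the pass, with the same two labelled bonds in view and the energy beside them. 73% into the stretch of the path in which the bonds change, the electronic energy at B3LYP-D3(BJ)/def2-SVP in the gas phase stands at 9.5 kcal/mol below the minimum at the reactant end of the path; C9-N4 is 2.28 Å long (bond order 0.12), C1-N7 is 2.28 Å long (0.12). At 73% of that stretch the path is not yet at its end: the energy there lies 21.3 kcal/mol above the minimum at the product end of the path. The calculation gives a -30.8 kcal/mol reaction energy in electronic energy between the minima at the two ends of the path at B3LYP-D3(BJ)/def2-SVP in the gas phase.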